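Start where a bench chemist starts, with the drawing. The forecaster had the two structures, the bonds that change, the level, the medium and the questions to answer. It had no number from the calculation, neither an energy nor a distance nor a bond order. The reaction as drawn is `O=[N+]([O-])c1cccc(/[CH:6]=[CH:8]/[O:1][CH2:4][C:2]#[CH:7])c1>>O=[N+]([O-])c1cccc([C@H:6]([CH:7]=[C:2]=[CH2:4])[CH:8]=[O:1])c1`.

As drawn, from left to right, this step is a propargyl Claisen-type [3,3]-sigmatropic rearrangement to an allene.

Reading the left side, O1 links C8 of the vinyl unit to the propargyl carbon C4, and the alkyne runs from C2 to the terminal carbon C7. The aryl ring sits on C6 and carries its nitro group in the meta position. On the right side, C8 is an aldehyde carbon, C7, C2 and C4 make up the allene, and C6 holds the aryl ring, the aldehyde and the allene. C6-C7 forms and O1-C4 breaks. In the same step C8-O1 rises to a double bond and C6-C8 drops to a single bond.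

The forecaster reasoned that no net charge would be created or destroyed across the ring of six atoms. It reasoned that C6 would pyramidalize on the way up and that some conjugation with the aryl ring would be lost. That loss should nudge the barrier upward. The forecaster thought the aryl ring could also offer some help to partial radical or cationic character on C6. The meta nitro group was expected to act mostly inductively and only weakly. The forecaster reasoned that the linear carbon C7 would be an awkward partner for the new bond. That should make the forming distance a bit longer and the barrier slightly higher than in the simplest allyl analog. The forecaster expected the new carbonyl group to help the product side and to keep the transition state from being late. It guessed a value for the barrier and a distance for each of C6-C7 and O1-C4. The forecaster concluded that bond making and bond breaking would stand level, so that the transition state would be central.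

Now the height of the climb. What follows is electronic energy at ωB97M-V/def2-TZVP on geometries from B3LYP-D3(BJ)/def2-SVP in the gas phase wherever nothing else is named, with each barrier counted from the minimum at the reactant end of the path. For this shift the calculation gives a barrier of 31.1 kcal/mol in electronic energy above the minimum at the reactant end of the path at ωB97M-V/def2-TZVP//B3LYP-D3(BJ)/def2-SVP in the gas phase. The blind forecast of 31.0 kcal/mol for the barrier in electronic energy above the minimum at the reactant end of the path at ωB97M-V/def2-TZVP//B3LYP-D3(BJ)/def2-SVP in the gas phase lies 0.1 kcal/mol under the calculated value and counts as a hit.

The step as a whole has a reaction energy in electronic energy between the minima at the two ends of the path at ωB97M-V/def2-TZVP//B3LYP-D3(BJ)/def2-SVP in the gas phase that comes to -19.8 kcal/mol.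

Next comes the geometry of the saddle point. The new bond ends up with C6-C7 at 1.51 Å at the product end of the path, and the optimised saddle point has C6-C7 at 2.24 Å at the transition state. The forecast of 2.25 Å for C6-C7 is 0.01 Å longer than the calculated value and counts as a hit.

The ether link starts with O1-C4 at 1.42 Å at the reactant end of the path, and the saddle point has O1-C4 at 1.85 Å at the transition state. As to this stretched link, the forecast of 1.95 Å for O1-C4 is 0.10 Å longer than the calculated value and counts as a hit.

Distances tell one part of the story, and the electrons in the bonds tell another. Bond orders are Wiberg bond orders in the IAO basis and charges are IAO charges, at B3LYP-D3(BJ)/def2-SVP. The saddle point shows a bond order of 0.30 for C6-C7 at the transition state and a bond order of 0.48 for O1-C4. On the enol side of the ring stand a bond order of 1.40 for C8-O1 and a bond order of 1.43 for C6-C8. On the alkyne side stand a bond order of 1.38 for C4-C2 and a bond order of 2.46 for C2-C7.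

The charges at the two ends of the breaking bond are worth a look. The oxygen end has a charge of -0.31 e on O1 at the reactant end of the path and a charge of -0.39 e on O1 at the transition state. The carbon end has a charge of -0.05 e on C4 at the reactant end of the path and a charge of -0.12 e on C4 at the transition state.

What remains is the look of the transition state. Along the path the bonds change in one stage. C6-C7 has made 30% of its change in bond order at the transition state, and O1-C4 has made 49% of its change in bond order. On average the two forming and breaking bonds stand at 40% of their change in bond order, and the calculation puts a synchronicity of 0.76 at the transition state beside that. The blind forecast that the transition state would be central does not hold: this is an early transition state.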